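How high is the barrier of this step, and how far does that figure depend on the calculation behind it?

Let us start with what the drawing shows, the groups on and next to the reacting atoms: `C[N-:9][N+:2]#[C:6]C(F)(F)F.CC[C:1]#[C:8]C>>CC[c:1]1[c:6](C(F)(F)F)[n:2][n:9](C)[c:8]1C`. The step drawn here, read from left to right, is a 1,3-dipolar cycloaddition of a nitrile imine to an alkyne.

In the nitrile imine, the chain of reacting atoms runs N9, N2, C6. N9 carries a methyl group and the formal negative charge. N2 stands in the middle with the formal positive charge and bears no group of its own: it is joined to N9 by a single bond and to C6 by a triple bond. C6 carries the trifluoromethyl group. In the alkyne, the two reacting atoms are C1 and C8, joined by a triple bond. C1 carries an ethyl group and C8 a methyl group, and neither carbon bears a hydrogen atom. The two ends of this alkyne are different, and the drawing settles which end meets which end of the nitrile imine.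

Now read across the arrow. Two bonds form: C6-C1 joins the carbon with the trifluoromethyl group to the carbon with the ethyl group, and N9-C8 joins the methylated nitrogen to the carbon with the methyl group. C6-N2, a triple bond on the left, is a ring bond on the right, and so is C1-C8. The new ring has five atoms and carries no formal charge, with trifluoromethyl on C6, ethyl on C1, methyl on C8, methyl on N9, and N2 bonded to its ring neighbours alone.

Counted from the separated molecules: electronic energies, gas phase, geometries from B3LYP-D3(BJ)/def2-SVP throughout. This step's barrier reads 5.0 kcal/mol at B3LYP-D3(BJ)/def2-SVP and 10.0 kcal/mol at ωB97M-V/def2-TZVP, a move by +5.0 kcal/mol. Of its class 103 steps are computed alike: for them that move has a median of +3.5 kcal/mol, and eight of ten lie between +2.6 kcal/mol and +4.8 kcal/mol: this step lies over the upper end of that span. In eight of ten or more of these steps the class's median, added to the barrier at B3LYP-D3(BJ)/def2-SVP, gave the barrier at ωB97M-V/def2-TZVP to within 1.3 kcal/mol: on a next step of the class computed alike allow for that much. On this step itself 5.0 kcal/mol with the median added gives 8.5 kcal/mol, 1.5 kcal/mol from the 10.0 kcal/mol at ωB97M-V/def2-TZVP: outside that allowance; without the median added the miss is 5.0 kcal/mol; this step is itself among the 103 steps counted.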